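In `CCCc1ccc[c:2]([N+:8]#[C-:9])c1>>CCCc1ccc[c:2]([C:9]#[N:8])c1`, two bonds change: C2-C9 forms and C2-N8 breaks. The step drawn here, read from left to right, is a rearrangement of an isocyanide to a nitrile. What can be read from the structures alone? On the left, N8 stands on the ring carbon C2 and carries a formal plus charge, while C9, bound to N8 alone, carries a formal minus charge. On the right, C9 stands on C2, N8 is the end atom of the cyano group, and neither atom carries a formal charge. The six-membered ring and the propyl chain are the same on both sides as drawn. What has to be known next? How high is the saddle point between these two structures, and how much does that number depend on the level of theory?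

The saddle point and the minima on both sides were optimised at B3LYP-D3(BJ)/def2-SVP in gas phase; each further level here is a single point on those structures. Unless something else is named, an energy here is an electronic energy at B3LYP-D3(BJ)/def2-SVP in the gas phase, and a barrier is counted from the reactant at its lowest located minimum. How high is the barrier at the level of the optimisation? The calculation gives a barrier of 42.1 kcal/mol in electronic energy above the reactant at its lowest located minimum at B3LYP-D3(BJ)/def2-SVP in the gas phase. Beside it stands a reaction energy of -19.3 kcal/mol in electronic energy between the separate, relaxed molecules of the two sides at B3LYP-D3(BJ)/def2-SVP in the gas phase.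

What becomes of these numbers with another basis set? B3LYP-D3(BJ)/6-31G(d) supplies the next single point, and it brings a barrier of 38.9 kcal/mol in electronic energy above the reactant at its lowest located minimum at B3LYP-D3(BJ)/6-31G(d)//B3LYP-D3(BJ)/def2-SVP in the gas phase. Its counterpart for the two sides is a reaction energy of -21.4 kcal/mol in electronic energy between the separate, relaxed molecules of the two sides at B3LYP-D3(BJ)/6-31G(d)//B3LYP-D3(BJ)/def2-SVP in the gas phase. Going from B3LYP-D3(BJ)/def2-SVP to B3LYP-D3(BJ)/6-31G(d)//B3LYP-D3(BJ)/def2-SVP, in electronic energy in the gas phase, lowers the barrier, counted from the reactant at its lowest located minimum, by 3.2 kcal/mol.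

A sceptic still has to ask about a different functional, paired with a different basis set as well: what do those numbers come to? ωB97M-V/def2-TZVP is the remaining single point, and there the calculation finds a barrier of 37.1 kcal/mol in electronic energy above the reactant at its lowest located minimum at ωB97M-V/def2-TZVP//B3LYP-D3(BJ)/def2-SVP in the gas phase. Next to that barrier stands a reaction energy of -19.7 kcal/mol in electronic energy between the separate, relaxed molecules of the two sides at ωB97M-V/def2-TZVP//B3LYP-D3(BJ)/def2-SVP in the gas phase. Going from B3LYP-D3(BJ)/def2-SVP to ωB97M-V/def2-TZVP//B3LYP-D3(BJ)/def2-SVP, in electronic energy in the gas phase, lowers the barrier, counted from the reactant at its lowest located minimum, by 5.0 kcal/mol.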